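What does a reader who has only the drawings think first? The forecaster pictured a hydroxyl group crossing one edge of a cyclobutane while a ring carbon crosses the other way. The reactant is `C[C:6]1(N)[CH2:2]C[CH:3]1[OH:5]`, a four-membered carbon ring, and the product is `C[C:6](N)([OH:5])[CH:3]1C[CH2:2]1`, a three-membered carbon ring with a side carbon that bears the methyl, amino and hydroxyl groups. C3-O5 breaks and C6-O5 forms. C6-C2 breaks and C3-C2 forms.

What did the forecaster need for a barrier? It reasoned that O5 would take up electron density as it leaves C3. It thought that C6 would be left short of electrons once C2 moves toward C3. The forecaster argued that C6 should carry positive character well, since its amino lone pair could donate into the emptying orbital. The forecaster assumed that this help would bring the barrier down, and it thought that the absence of a solvent would still keep the polar saddle point costly. For the geometry, it expected both bonds at C6 to be stretched beyond bonded distances yet not separated. The forecaster judged the step to be about thermoneutral, so it expected a central transition state.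

What has to be known about the geometry to begin with? The starting lengths come from the optimised minimum, which has C6-C2 measuring 1.56 Å at the reactant end of the path and C3-O5 measuring 1.39 Å. How long is the breaking ring bond at the saddle point? The optimised structure has C6-C2 measuring 2.56 Å at the transition state. On that ring bond, the forecast of 2.15 Å for C6-C2 was 0.41 Å too short. And the new bond from oxygen to the same carbon? The same structure shows C6-O5 measuring 2.27 Å. The forecast of 2.10 Å for C6-O5 was 0.17 Å too short. The other two reacting bonds complete the ring of four atoms with C3-C2 measuring 2.00 Å and C3-O5 measuring 1.90 Å.

A length alone does not tell how far a bond has changed, and for that a definition is needed: by bond order is meant the Wiberg bond order in the IAO basis, by charge the IAO charge, at B3LYP-D3(BJ)/def2-SVP. For the two breaking bonds, C6-C2 has covered 81% of the way to its product bond order at the transition state, and C3-O5 has covered 65% of the way to its product bond order. For the two forming bonds, C3-C2 has covered 38% of the way to its product bond order, and C6-O5 has covered 14% of the way to its product bond order. Where does that leave the four as a set? In the calculation, on average the four forming and breaking bonds stand at 50% of their change in bond order. As to the place of the saddle point on the path, the blind forecast that the transition state would be central holds: this is a central transition state.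

How high is the climb, and counted from where? The convention comes first: unless something else is named, an energy here is an electronic energy at ωB97M-V/def2-TZVP on geometries from B3LYP-D3(BJ)/def2-SVP in the gas phase, and a barrier is counted from the minimum at the reactant end of the path. Between the two ends, the calculation finds a reaction energy in electronic energy between the minima at the two ends of the path at ωB97M-V/def2-TZVP//B3LYP-D3(BJ)/def2-SVP in the gas phase that comes to -0.7 kcal/mol. Does the choice of functional matter? One check is a barrier of 81.3 kcal/mol in electronic energy above the minimum at the reactant end of the path at B3LYP-D3(BJ)/def2-SVP in the gas phase. A second is a barrier of 85.2 kcal/mol in electronic energy above the minimum at the reactant end of the path at M06-2X/def2-TZVP//B3LYP-D3(BJ)/def2-SVP in the gas phase. The value to be judged is a barrier of 85.1 kcal/mol in electronic energy above the minimum at the reactant end of the path at ωB97M-V/def2-TZVP//B3LYP-D3(BJ)/def2-SVP in the gas phase. Here the blind forecast of 56.0 kcal/mol for the barrier in electronic energy above the minimum at the reactant end of the path at ωB97M-V/def2-TZVP//B3LYP-D3(BJ)/def2-SVP in the gas phase was 29.1 kcal/mol too low.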